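Start with the groups around the reacting atoms in `CC(=O)[N-:4][N+:6](C)=[CH2:5].N#C[CH:3]=[CH2:8]>>CC(=O)[N:4]1[N:6](C)[CH2:5][CH2:8][C@H:3]1C#N`. As drawn, from left to right, this step is a 1,3-dipolar cycloaddition of an azomethine imine to an alkene.

Take the azomethine imine `[CH2:5]=[N+:6](C)[N-:4]C(C)=O`. What do you find on its two nitrogen atoms? N4 carries the formal negative charge and an acetyl group, whose carbonyl carbon is bonded directly to it. N6 carries the formal positive charge and a methyl group, and a single bond joins it to N4. Its third neighbour is C5, a methylene end held to N6 by a double bond. Now the alkene `[CH2:8]=[CH:3]C#N`. Which end bears the substituent? C3 carries the cyano group and one hydrogen, while C8 is a methylene end with two hydrogens. So you have five labelled atoms to follow: the chain N4, N6, C5 in one partner, and C3 and C8 across the double bond of the other.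

Which bonds must change? Two bonds form. C5-C8 forms between the two methylene ends, and N4-C3 forms between the acetyl-bearing nitrogen and the carbon with the cyano group. Does any bond break? No bond breaks as drawn: C5-N6 drops to a single bond, and C8-C3 drops to a single bond.

What is new in the product `CC(=O)[N:4]1[C@H:3](C#N)[CH2:8][CH2:5][N:6]1C`? A five-membered ring made of N4, N6, C5, C8 and C3. N4 keeps its acetyl group and N6 its methyl group, and the formal charges on both are gone. C3 is now a stereocentre bearing the cyano group and one hydrogen.

Electronic energies in the gas phase, barriers from the complex of the two partners; both levels on geometries from B3LYP-D3(BJ)/def2-SVP. From the separated molecules this step's barrier at B3LYP-D3(BJ)/def2-SVP reads 1.6 kcal/mol; they first bind to a complex 3.6 kcal/mol below them, and from that complex the barriers here are counted. One caution: in a basis of this size each partner borrows the other's basis functions once the two are close, which lowers the complex and the transition state by a few kcal/mol against the separated molecules (basis-set superposition). 5.2 kcal/mol at B3LYP-D3(BJ)/def2-SVP, 7.6 kcal/mol at B3LYP-D3(BJ)/def2-TZVP: this step's barrier moves by +2.4 kcal/mol between the two. Of its class 133 steps are computed alike: for them that move has a median of +2.3 kcal/mol, and eight of ten lie between +1.6 kcal/mol and +2.9 kcal/mol: this step lies inside that span. The barrier at B3LYP-D3(BJ)/def2-SVP with the class's median added came within 0.7 kcal/mol of the barrier at B3LYP-D3(BJ)/def2-TZVP in eight of ten or more of these steps: allow for as much on a next step of the class. This step's own sum, 7.5 kcal/mol, misses its barrier at B3LYP-D3(BJ)/def2-TZVP by 0.1 kcal/mol: within the allowance; with nothing added the two barriers lie 2.4 kcal/mol apart; this step is one of the 133 steps counted.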